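I start at the reactant end of the path, where every bond stands as drawn. The step in front of me is `CC[S+:6]([CH2:7][CH3:1])[CH-:3]c1ccc(C#N)cc1>>[CH2:1]=[CH2:7].CC[S:6][CH2:3]c1ccc(C#N)cc1`.

I read the left side atom by atom. S6 carries the positive charge and is bonded to three carbons. One belongs to a plain ethyl group, and that group looks the same on both sides of the arrow. The second is C7, which is joined to C1. C7 and C1 make up a second ethyl group, and C1 holds H1. The third is C3. C3 carries the negative charge and is bonded to a benzene ring, with a cyano group para to C3. The reacting atoms run in a chain: C3, S6, C7, C1, H1.

Now the right side. C1 and C7 stand alone as an alkene. S6 holds the plain ethyl group and C3. C3 now holds the former H1.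

From those two sides I write my list. H1-C3 forms. H1-C1 breaks. C7-S6 breaks. C1-C7 rises to a double bond. One bond forms and two break. I commit to that list and move on.

What kind of step is this? The step drawn here, read from left to right, is an alpha',beta elimination of a free sulfonium ylide over five centres, the ylide carbon taking the beta hydrogen, giving an alkene and a sulfide.

I need my conventions before I walk the path. The setting, unless another is named: electronic energy, B3LYP-D3(BJ)/def2-SVP, the gas phase, with a barrier measured from the minimum at the reactant end of the path. Bond orders are Wiberg bond orders in the IAO basis and charges are IAO charges.

I fix my eye on H1, C1, C3 and the pair C7-S6. At 24% of the stretch of the path in which the bonds change, the electronic energy at B3LYP-D3(BJ)/def2-SVP in the gas phase is 7.0 kcal/mol above the minimum at the reactant end of the path, with H1-C3 at 2.16 Å (bond order 0.05), H1-C1 at 1.11 Å (0.90), C7-S6 at 2.10 Å (0.65).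

Where does the transition state lie? 57% of the stretch of the path in which the bonds change lies before the transition state.

How much of the bond change has happened at that point? The three forming and breaking bonds have made 42% of their change in bond order at the transition state, on average: by that measure (under 40% early, over 60% late) it is central; where it lies on the way, in per cent of the stretch, is another measure.

How high is the saddle point? The climb comes out as a 14.8 kcal/mol barrier at B3LYP-D3(BJ)/def2-SVP in the gas phase, in electronic energy, above the minimum at the reactant end of the path. Beside that number I set a 24.3 kcal/mol barrier at ωB97M-V/def2-TZVP//B3LYP-D3(BJ)/def2-SVP in the gas phase, in electronic energy, above the minimum at the reactant end of the path.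

Now the hydrogen. Do H1-C1 and H1-C3 change one after the other, or as a pair? Along the path H1-C1 and H1-C3 change together.

And where does C7-S6 stand at the saddle point? At the transition state, C7-S6 is further along than H1-C1.

Now the closing point of my walk. The atoms to read stay the same: H1, C3, C1, C7 and S6. At 99% of the stretch of the path in which the bonds change, the electronic energy at B3LYP-D3(BJ)/def2-SVP in the gas phase is 11.6 kcal/mol below the minimum at the reactant end of the path, with H1-C3 at 1.11 Å (bond order 0.89), H1-C1 at 2.13 Å (0.03), C7-S6 at 2.84 Å (0.06). The path goes on beyond the point at 99% of that stretch: the energy there is still 7.7 kcal/mol above the minimum at the product end of the path. The step has a reaction energy of -19.3 kcal/mol at B3LYP-D3(BJ)/def2-SVP in the gas phase, in electronic energy, between the minima at the two ends of the path.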